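The bonds to be made and broken in `Brc1ccc[c:7]([N+:2]#[C-:6])c1>>Brc1ccc[c:7]([C:6]#[N:2])c1` are two: C7-C6 forms and C7-N2 breaks. As drawn, from left to right, this step is a rearrangement of an isocyanide to a nitrile.

What is each molecule? The reactant is a benzene ring that carries a bromine atom on one carbon and an isocyano group on another. The product is the same ring with the same bromine atom, and a cyano group stands where the isocyano group stood. Both molecules hold the same atoms in the same numbers, and they are isomers.

How are the labelled atoms joined on each side? C7 is the ring carbon that carries the group. In the reactant C7 is bonded to N2, and N2 is joined by a triple bond to C6, the terminal atom of the group. As drawn, N2 bears a positive formal charge and C6 a negative one. In the product C7 is bonded to C6, and C6 is joined by a triple bond to N2, which is now the terminal atom. The product is drawn with no formal charge on any atom.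

What stays as it is in the drawing? A triple bond joins N2 and C6 on both sides of the arrow. The bonds of the ring and the carbon-bromine bond also appear unchanged.

Which groups sit on or next to the reacting atoms? The ring has six carbon atoms, and four of them carry hydrogen. C7 has two ring neighbours, and each of these carries a hydrogen atom. The bromine atom stands on neither of them: it is meta to C7, with one ring carbon between its own carbon and C7. Beyond each other and C7, N2 and C6 carry no substituent.

The path of this step joins the isocyanide at one end to the nitrile at the other, and C7-N2 breaks and C7-C6 forms in the same step.

A bond's progress is the share made of its change in Wiberg bond order from end to end of the path; the energies, electronic, in the gas phase, at B3LYP-D3(BJ)/def2-SVP, count from the minimum at the reactant end of the path. The step has a barrier of 42.3 kcal/mol and a reaction energy of -19.1 kcal/mol. The saddle point has C7-C6 at 1.64 Å (bond order 0.68) and C7-N2 at 1.78 Å (bond order 0.45).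

On the mean the two forming and breaking bonds have come 60% of their way at the saddle point; the 195 steps of its class computed alike show a median of 61%, eight of ten between 53% and 62%: this step lies inside that span. Beside two other classes computed alike, from the most downhill on, each with its median reaction energy and the median of how far the bonds have come at its saddle points: a 1,3-dipolar cycloaddition of an azomethine imine to an alkyne, 57 steps: -58.7 kcal/mol, 24%; this step's class, 195 steps: -19.3 kcal/mol, 61%; a retro-hetero-Diels-Alder loss of carbon dioxide from a 3,6-dihydro-2-pyranone to a diene, 409 steps: -0.4 kcal/mol, 53%. In this step's class the bonds have come within 8 points of the class's median in eight of ten or more of the steps: so much to allow for on a next step of the class.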